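`C[Si](C)(C)[C@H:5]1[C:7](=O)[CH:8]=[C:9]1c1ccco1>>C[Si](C)(C)/[CH:5]=[C:9](\c1ccco1)[CH:8]=[C:7]=O`

`COC[C:9]1=[CH:8][C:7](=O)[C@@H:5]1[Si](C)(C)C>>COC/[C:9]([CH:8]=[C:7]=O)=[CH:5]\[Si](C)(C)C`

The pair shown is made of two reactions of a single class: from left to right as drawn, an electrocyclic ring opening of a cyclobutenone to a vinylketene each time.

The single change between the two structures is the group on C9: a 2-furyl group in the 2-furyl member, a methoxymethyl group in the methoxymethyl member. The left-hand side of each reaction is a cyclobutenone, a four-membered carbon ring with one ketone carbonyl and one ring double bond. Its ring atoms are C5, C7, C8 and C9: C7 carries the carbonyl oxygen, C8 and C9 share the double bond, and C5, the saturated ring carbon, bears a trimethylsilyl group and links C7 to C9. The right-hand side of each reaction is an open-chain vinylketene, with C7 as the ketene carbon. The changes in the bonds are the same in both members. C7-C5 breaks, and the ring is gone. C7-C8 rises to a double bond. C9-C5 rises to a double bond. C8-C9 drops to a single bond. In each member the changed group sits directly on C9, an atom whose bonds change, on both sides of the reaction: on the left-hand side at one end of the ring double bond, on the right-hand side at the branch point of the chain, where C9 is bonded to C5 and C8.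

Structures are not part of the comparison: reactants and products are those of B3LYP-D3(BJ)/def2-SVP, and so are the harmonic frequencies; the four reaction energies are computed at B3LYP-D3(BJ)/def2-SVP for the gas phase; two reaction energies within 1.0 kcal/mol of each other are too close to call; otherwise the more negative one is named as the lower; either member's reaction energy is a difference between the reactant and the product, each at its lowest located minimum: right-hand side less left-hand side; the conditions behind a free energy are an ideal gas at 1 atm for each molecule, and 298.15 K. In electronic energy the 2-furyl member shows a reaction energy of 1.6 kcal/mol, the methoxymethyl member one of -3.8 kcal/mol; the two differ by 5.4 kcal/mol, with the methoxymethyl member the lower. The 2-furyl member has a reaction energy of 0.4 kcal/mol in free energy, the methoxymethyl member one of -5.5 kcal/mol, so that the methoxymethyl member lies 5.9 kcal/mol lower. Run the methoxymethyl member's reaction forwards and the 2-furyl member's backwards, on paper: the energy of that exchange is the methoxymethyl member's reaction energy less the 2-furyl member's. The shifts from electronic energy to free energy are -1.2 kcal/mol (the 2-furyl member) and -1.7 kcal/mol (the methoxymethyl member); with its sign, the difference is -5.4 kcal/mol before and -5.9 kcal/mol after the change, 0.5 kcal/mol apart. Within the class (275 counted pairs from 256 reactions), the median sizes are 2.0 kcal/mol for the shift of a reaction energy and 0.5 kcal/mol for the change of a difference; in eight pairs out of ten the change stays at 1.0 kcal/mol or less; 198 pairs can be ranked in electronic energy, and in free energy the ranking is unchanged in 188, reversed in none and lost, as too close, in 10; that count includes this pair. If a further pair from the class is to be judged, take the difference in free energy to be its value in electronic energy: within 1.0 kcal/mol of that value eight times out of ten; in 188 of the 198 ranked pairs the lower member stays the same; the 0.5 kcal/mol of a difference compares with 2.0 kcal/mol for a reaction energy on its own: at least double; whether the harmonic treatment is right in itself, these counts do not say. The rule, applied to this pair, misses by 0.5 kcal/mol, within the 1.0 kcal/mol allowed; and the methoxymethyl member keeps the lower reaction energy from electronic energy to free energy.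

How often such an estimate holds was counted on some computed cases of the class; for further cases it may hold less often.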